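On seeing `C[C:1]1=[C:6](O)[C:2](=[O:4])[O:3]C1` set beside `C[C:1]1([C:6](O)=[C:2]=[O:4])C[O:3]1`, the forecaster thought of an oxygen walking across three carbons. The drawn structures say this much. The reactant is a five-membered lactone ring. O3 is bonded to the carbonyl carbon C2, and C1 carries the methyl group. In the product O3 sits in a three-membered ring with C1 and the methylene carbon, while C6, which keeps its hydroxyl group, and C2 and O4 make up a ketene. C1-O3 forms and C2-O3 breaks. The labelled reaction is `C[C:1]1=[C:6](O)[C:2](=[O:4])[O:3]C1>>C[C:1]1([C:6](O)=[C:2]=[O:4])C[O:3]1`.

The forecaster reasoned that such a shift of oxygen would get little orbital help. It reasoned that the molecule would have to pay at once for giving up the ester conjugation, for making a ketene and for closing a small ring. The hydroxyl group was expected to steady the growing ketene somewhat (probably a mistake, since a hydroxyl substituent is known to destabilise a ketene), and the methyl group was expected to steady some positive character next to it. The forecaster judged that neither group would change the unfavourable nature of the step. A very costly climb was therefore expected. The forecaster also argued that the product should be much less stable than the lactone, so the saddle point should look like the product. The new bond was expected to be substantially made there, and the old bond was expected to be stretched.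

Now to the computed saddle point, where the reacting atoms C1, C6, C2 and O3 form a ring of four atoms. The optimised structure has C1-O3 at 1.86 Å at the transition state, against C1-O3 at 1.43 Å at the product end of the path. On this forming bond, the blind forecast of 1.90 Å for C1-O3 at the transition state is 0.04 Å longer than the calculated value and counts as a hit. The bond being given up comes next: the geometry shows C2-O3 at 2.06 Å, set against C2-O3 at 1.35 Å at the reactant end of the path. The blind forecast of 1.98 Å for C2-O3 at the transition state is 0.08 Å shorter than the calculated value and counts as a hit.

How high is the climb? A word on conventions is needed here: unless something else is named, an energy here is an electronic energy at ωB97M-V/def2-TZVP on geometries from B3LYP-D3(BJ)/def2-SVP in the gas phase, and a barrier is counted from the minimum at the reactant end of the path. The end point of the path is reached with a reaction energy of 61.5 kcal/mol in electronic energy between the minima at the two ends of the path at ωB97M-V/def2-TZVP//B3LYP-D3(BJ)/def2-SVP in the gas phase. For the step itself the calculation finds an 88.0 kcal/mol barrier in electronic energy above the minimum at the reactant end of the path at ωB97M-V/def2-TZVP//B3LYP-D3(BJ)/def2-SVP in the gas phase. Set beside that figure, the blind forecast of 56.0 kcal/mol for the barrier in electronic energy above the minimum at the reactant end of the path at ωB97M-V/def2-TZVP//B3LYP-D3(BJ)/def2-SVP in the gas phase lies 32.0 kcal/mol under the calculated value.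

What remains is how far the bonds have come at the top, and for that another convention applies: charges are IAO charges and bond orders are Wiberg bond orders in the IAO basis, at B3LYP-D3(BJ)/def2-SVP. By that measure, C1-O3 has covered 50% of the way to its product bond order at the transition state, and C2-O3 has covered 72% of the way to its product bond order. For the pair, the two forming and breaking bonds have made 61% of their change in bond order on average. The carbon framework shows a bond order of 1.17 for C6-C1 and a bond order of 1.42 for C2-C6. As a further fact of the path, along the path the bonds change in one stage. As to where the saddle point lies along it, the blind forecast that the transition state would be late holds: the transition state is late.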